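Question: for the cleavage of `[CH3:9][C:3](=O)[C@H:8]1CN1` into `C=C=O` and `C1CN1`, how does the barrier depend on the level at which the energy of one and the same set of optimised structures is evaluated?

Answer. Start with the bonds. C8-H9 forms, while C9-H9 breaks and C3-C8 breaks; C9-C3 rises to a double bond. With labels the step is `O=[C:3]([CH3:9])[C@H:8]1CN1>>O=[C:3]=[CH2:9].C1N[CH2:8]1`. In the reactant the carbonyl carbon C3 carries the methyl carbon C9 on one side and the ring carbon C8 of the three-membered nitrogen ring on the other. H9 is a methyl hydrogen on C9, and it has to end up on C8, the atom that C3 lets go. What remains of the acetyl group is the ketene, in which C3 is doubly bonded both to oxygen and to C9; the other fragment is the nitrogen ring with the former H9 on C8.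

The atoms that take part are C9, H9, C8 and C3, and at the saddle point they form a ring of four atoms. The saddle point and the minima on both sides of it were optimised at B3LYP-D3(BJ)/def2-SVP in the gas phase; every other level is a single point on those structures.

Two things are open. How high is the barrier of this hydrogen shift with cleavage at the level of the geometries? What do the other two levels give for it?

A convention is needed here: what follows is electronic energy at B3LYP-D3(BJ)/def2-SVP in the gas phase wherever nothing else is named, with each barrier counted from the minimum at the reactant end of the path.

For the barriers, keeping the structures of the saddle point and of the minima on both sides as B3LYP-D3(BJ)/def2-SVP gave them, the barrier in electronic energy above the minimum at the reactant end of the path in the gas phase is 89.2 kcal/mol at B3LYP-D3(BJ)/def2-SVP, 89.6 kcal/mol at B3LYP/def2-SVP and 91.2 kcal/mol at ωB97M-V/def2-TZVP.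

The reaction energies come next, in the same order of levels. The level of the geometries yields a reaction energy of 32.0 kcal/mol in electronic energy between the minima at the two ends of the path at B3LYP-D3(BJ)/def2-SVP in the gas phase. The second level leads to a reaction energy of 30.3 kcal/mol in electronic energy between the minima at the two ends of the path at B3LYP/def2-SVP//B3LYP-D3(BJ)/def2-SVP in the gas phase. The third level returns a reaction energy of 30.9 kcal/mol in electronic energy between the minima at the two ends of the path at ωB97M-V/def2-TZVP//B3LYP-D3(BJ)/def2-SVP in the gas phase.

Now the shifts of the barrier against the level of the geometries. For the second level, going from B3LYP-D3(BJ)/def2-SVP to B3LYP/def2-SVP//B3LYP-D3(BJ)/def2-SVP, in electronic energy in the gas phase, moves the barrier, counted from the minimum at the reactant end of the path, by 0.4 kcal/mol, which counts as about the same. For the third level, going from B3LYP-D3(BJ)/def2-SVP to ωB97M-V/def2-TZVP//B3LYP-D3(BJ)/def2-SVP, in electronic energy in the gas phase, raises the barrier, counted from the minimum at the reactant end of the path, by 2.0 kcal/mol.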